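`c1c[n:1][c:9]([N:5]=[N+:3]=[N-:4])o1>>c1c[n:1]2[n:4][n:3][n:5][c:9]2o1`

`COc1co[c:9]([N:5]=[N+:3]=[N-:4])[n:1]1>>COc1co[c:9]2[n:5][n:3][n:4][n:1]12`

The two reactions drawn here belong to one class: read from left to right, each is an azide-tetrazole ring closure.

The single change between the two structures is one substituent: the ring carbon bonded to N1 carries a hydrogen atom in the hydrogen member and a methoxy group, attached through its oxygen, in the methoxy member. Each reactant is an oxazole, a five-membered ring of three carbons, the ring nitrogen N1 and one ring oxygen. C9 lies between N1 and the ring oxygen and bears an azide chain, with N5 bonded to C9, N3 in the centre and N4 at the free end. In both reactions the free end of the chain bonds to the ring nitrogen: N1-N4 forms. No atom leaves, and no connection between two atoms is lost. As drawn, C9-N1 and N5-N3 drop to single bonds and C9-N5 rises to a double bond. The substituted carbon gains no bond and stands directly next to N1, the atom that gains one. Each product is a fused bicycle: a tetrazole ring of N1, N4, N3, N5 and C9 shares the C9-N1 bond with the oxazole ring, and the substituent stays on its carbon.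

A gap is called only where it is larger than 1.0 kcal/mol; the level B3LYP-D3(BJ)/def2-SVP and the gas phase apply to every barrier here; one set of geometries, from B3LYP-D3(BJ)/def2-SVP, serves both kinds of energy, and the harmonic frequencies come from there too; a barrier means, for both members, the height above the reactant at its lowest located minimum; a free energy here means 298.15 K and an ideal gas at 1 atm for every molecule.

In electronic energy the barrier is 29.5 kcal/mol for the hydrogen member and 31.2 kcal/mol for the methoxy member; the hydrogen member's is the lower by 1.7 kcal/mol.

In free energy one finds a barrier of 30.0 kcal/mol for the hydrogen member and of 31.1 kcal/mol for the methoxy member, a gap of 1.1 kcal/mol with the hydrogen member as the lower.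

The hydrogen member's barrier moves by +0.5 kcal/mol from electronic energy to free energy, the methoxy member's by -0.1 kcal/mol; the gap between the two, counted as the methoxy member's barrier less the hydrogen member's, changes from +1.7 kcal/mol to +1.1 kcal/mol, by 0.6 kcal/mol.

Taking the counted pairs of the class together, 442 pairs of 386 reactions, 0.3 kcal/mol is the median size of a barrier's move and 0.1 kcal/mol that of a gap's; eight of ten gaps move by 0.3 kcal/mol or less; counted over the 85 pairs whose gap is called in electronic energy: the same order in free energy in 82, the other order in none, too close to call in 3; this pair is one of those counted.

For a further pair of this class, the gap in free energy is usually found within 0.3 kcal/mol of the gap in electronic energy; a single barrier is another matter: its median move, 0.3 kcal/mol, is at least twice the gap's, 0.1 kcal/mol; how true the harmonic treatment is lies outside these numbers.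

This pair's gap moves by 0.6 kcal/mol, beyond the allowance of 0.3 kcal/mol; the pair's order holds: the hydrogen member has the lower barrier in electronic energy and in free energy.

How often such an estimate holds was counted on some computed cases of the class; for further cases it may hold less often.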